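In `C[C:9]#[N+:8][CH2-:1].C[N:7]=[CH2:6]>>C[C:9]1=[N:8][CH2:1][N:7](C)[CH2:6]1`, one methyl group stands on C9 and one on N7.

The step drawn here, read from left to right, is a 1,3-dipolar cycloaddition of a nitrile ylide to an imine.

The ylide `[CH2-:1][N+:8]#[C:9]C` has a carbon-nitrogen triple bond at C9, a formal positive charge on N8 and a formal negative charge on its methylene end, C1. The imine `[CH2:6]=[N:7]C` has its double bond, C6-N7, between a methylene carbon and the nitrogen that bears the methyl group. The product `C[C:9]1=[N:8][CH2:1][N:7](C)[CH2:6]1` is a five-membered ring with two nitrogen atoms in it. Two bonds are new on the product side. C9-C6 forms between the nitrile carbon of the ylide and the methylene carbon of the imine. C1-N7 forms between the methylene end of the ylide and the imine nitrogen. C6-N7 drops to a single bond. The triple bond at C9 is drawn as a double bond in the product, where N8 and C1 carry no formal charge. No pair of atoms bonded on the reactant side is parted on the product side.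

Everything here is at B3LYP-D3(BJ)/def2-SVP in the gas phase, the geometries and harmonic frequencies too; the class is one in which two molecules become one; for both reaction energies the reactant side's energy is taken off the product side's: a difference between the separate, relaxed molecules of the two sides. For this step the calculation gives a reaction energy of -64.6 kcal/mol in electronic energy and of -58.7 kcal/mol with zero-point energy: its correction is +5.9 kcal/mol. Every vibration keeps some energy even at absolute zero, its zero-point energy; one molecule made from two has more vibrations than the two had together. Over 22,029 computed steps of every class in which two molecules become one (up to 28 non-hydrogen atoms), the median of the corrections is +4.5 kcal/mol and four in five fall between +3.4 kcal/mol and +5.6 kcal/mol; where no class is known, add 4.5 kcal/mol to the electronic reaction energy and keep a margin of 1.1 kcal/mol. That margin comes from the classes counted, most of them cycloadditions, and holds less often outside them. +5.9 kcal/mol is the median correction of 45 counted steps of this one class; four in five of them lie from +5.7 kcal/mol to +6.5 kcal/mol; the step told here stands inside that range. The finer rule puts the reaction energy with zero-point energy of a further step of the class at its electronic reaction energy plus 5.9 kcal/mol, margin 0.6 kcal/mol, as far as that range reaches from the median; neither margin says how accurate a reaction energy is at this level: each measures the spread of the correction. Worked on this step, the rule by the count of molecules gives -60.1 kcal/mol; computed: -58.7 kcal/mol; 1.4 kcal/mol apart, outside the count's margin of 1.1 kcal/mol. With the class's median, -64.6 kcal/mol plus 5.9 kcal/mol, the estimate for this step, -58.7 kcal/mol, meets the computed value to the tenth; here the class's rule comes nearer.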